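Let us start where nothing has yet changed. You have two molecules lying side by side. One is the aryl azide `COc1ccc([N:5]=[N+:4]=[N-:8])cc1`, a chain of three nitrogen atoms hanging on a benzene ring that carries a methoxy group at the opposite position. The other is `C[C:1]1=[CH:6]C1`, a ring of three carbon atoms with one double bond. Look at the labels. N5 is the nitrogen bonded to the aryl ring, N4 is the middle nitrogen with the formal positive charge, and N8 is the terminal nitrogen with the formal negative charge. In the small ring, C1 bears the methyl group and C6 bears a hydrogen.

Now look at the product, `COc1ccc([N:5]2[N:4]=[N:8][C@H:6]3C[C@@:1]23C)cc1`. What has to happen? Two bonds form: N5-C1 is a new bond, and N8-C6 is a new bond. C1-C6 drops to a single bond, and so does N4-N5. The atoms N5, N4, N8, C6 and C1 end up in a ring of five, joined to the carbon ring along C1-C6. At the transition state the reacting atoms form a ring of five atoms as well.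

That leaves you with questions. How high is the climb? Where on the path does the transition state lie? How far have the two new bonds come at each place you stop?

Two conventions come next, each said once. For the energies, barriers are counted from the complex of the two partners; unless something else is named they are given in electronic energy, in the gas phase, at B3LYP-D3(BJ)/def2-SVP. For the bonds, by bond order is meant the Wiberg bond order in the IAO basis.

Walk along the path now, and keep your eyes on the two gaps between nitrogen and carbon. On the way up you find that at 25% of the stretch of the path in which the bonds change the electronic energy at B3LYP-D3(BJ)/def2-SVP in the gas phase is 15.2 kcal/mol above the complex of the two partners, with N5-C1 at 2.36 Å (bond order 0.17), N8-C6 at 2.27 Å (0.22).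

Where is the top? The answer is that the transition state comes at 31% of the stretch of the path in which the bonds change. And how does that rank? Here judged by how far the bond changes have come, the transition state is early. Does the path pause anywhere on its way? The computed profile says that the path has a single stage.

Go on past the top and look again at the same two contacts, and at where the energy stands against the starting complex. You see that at 75% of the stretch of the path in which the bonds change the electronic energy at B3LYP-D3(BJ)/def2-SVP in the gas phase is 11.1 kcal/mol below the complex of the two partners, with N5-C1 at 1.85 Å (bond order 0.70), N8-C6 at 1.66 Å (0.86).

If you want a marker for each new bond by itself, take the place where its change reaches the midpoint. For the bond at the methyl-bearing carbon, N5-C1 is half changed at 55% of the stretch of the path in which the bonds change. For the bond at the other carbon, N8-C6 is half changed at 47% of that stretch.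

So how high is the climb? The path you have just walked has a barrier in electronic energy above the complex of the two partners at B3LYP-D3(BJ)/def2-SVP in the gas phase that comes to 15.7 kcal/mol. On the same geometries, the second method gives a barrier in electronic energy above the complex of the two partners at ωB97M-V/def2-TZVP//B3LYP-D3(BJ)/def2-SVP in the gas phase that comes to 19.5 kcal/mol.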